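How far does the barrier of the step `O=C1CO[C@H:1]2[CH2:7][C@@H:8]12>>O=C1CO[CH:1]=[C:8]1[CH3:7]` depend on the kind of calculation, and where does this step stand among its like? As drawn, C1 bears one hydrogen and the ring oxygen, C8 bears H8 and the ketone carbonyl carbon, and C7 is a methylene carbon bonded to both. The class of this step gathers steps that start from one molecule, drawn from two public data sets and recomputed alike, in each of which, as here, a carbon-hydrogen bond forms, a carbon-carbon bond breaks, a carbon-hydrogen bond breaks and a carbon-carbon single bond becomes a double bond. For the class it counts which bonds change and which of them share an atom, nothing else in the molecule; no member has more than 10 non-hydrogen atoms. The reactant is a bicyclic ketone: a three-membered carbon ring of C1, C7 and C8 shares its C1-C8 edge with a five-membered ring, in which a second methylene group links the ring oxygen to the carbonyl carbon. In the step the C8-H8 bond breaks and the C7-H8 bond forms. The C1-C7 bond breaks, which opens the three-membered ring, and C1-C8 rises to a double bond. At the saddle point C1, C7, H8 and C8 form a ring of four atoms. New in the product is the double bond C1-C8 inside the five-membered ring: C7 is now a methyl group on C8, with the former H8 as its third hydrogen, C8 bears that methyl group and the carbonyl carbon, and C1 bears its hydrogen and the ring oxygen. Electronic energies in the gas phase, barriers from the minimum at the reactant end of the path; both levels on geometries from B3LYP-D3(BJ)/def2-SVP. Between B3LYP-D3(BJ)/def2-SVP and ωB97M-V/def2-TZVP this step's barrier moves by -2.8 kcal/mol: from 72.5 kcal/mol to 69.7 kcal/mol. Its class, 309 steps computed alike, has a median of +2.7 kcal/mol for that change, with eight of ten from +0.1 kcal/mol to +5.4 kcal/mol: this step lies under the lower end of that span. To estimate the barrier at ωB97M-V/def2-TZVP of a next step computed alike, take its barrier at B3LYP-D3(BJ)/def2-SVP, add the median of the class and keep 2.7 kcal/mol as allowance; eight of ten or more of the counted steps lay inside. Left as it stands, this step's 72.5 kcal/mol at B3LYP-D3(BJ)/def2-SVP lies 2.8 kcal/mol from its barrier at ωB97M-V/def2-TZVP; with the median added the sum reads 75.2 kcal/mol and misses by 5.5 kcal/mol: outside the allowance; here the barrier at B3LYP-D3(BJ)/def2-SVP taken as it is lies nearer than the sum. The 309 steps counted include this step.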